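I start at the reactant end of the path, and I start with the drawing: `CCOC(=O)[C:8]#[N+:2][S-:6].C[C:4](C)=[CH:5]OC(F)(F)F>>CCOC(=O)[C:8]1=[N:2][S:6][C:4](C)(C)[C@@H:5]1OC(F)(F)F`. I take the left side. Two molecules stand there. In one, C8 carries the ethyl ester group and is triply bonded to N2. N2 holds a formal plus charge and is bonded to S6. S6 holds a formal minus charge. That gives me a chain of three atoms: C8, N2, S6. In the other molecule, C4 carries two methyl groups and is doubly bonded to C5. C5 carries one hydrogen and the trifluoromethoxy group.

Now the right side. One molecule stands there, with a ring of five atoms. I walk round it. C8 is doubly bonded to N2, N2 is bonded to S6, S6 to C4, C4 to C5, and C5 back to C8. The formal charges on N2 and S6 are gone. The ester group stays on C8. Both methyl groups stay on C4. The trifluoromethoxy group and the hydrogen stay on C5, and C5 is drawn as a stereocentre.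

I commit to the bookkeeping. The ends of the chain meet the pair C5 and C4: C8 goes to C5, S6 goes to C4. Two bonds form, C8-C5 and S6-C4. C5-C4 drops to a single bond. C8-N2 is drawn triple on the left and double on the right.

The step drawn here, read from left to right, is a 1,3-dipolar cycloaddition of a nitrile sulfide to an alkene.

For numbers I turn to the calculation. The level is B3LYP-D3(BJ)/def2-SVP in the gas phase and the energies are given in electronic energy, unless something else is named; a barrier is counted from the complex of the two partners. Charges are IAO charges and bond orders are Wiberg bond orders in the IAO basis.

I keep my eyes on the two new bonds. How long are C8-C5 and S6-C4 on the reactant side of the path? 1% into the stretch of the path in which the bonds change, the electronic energy at B3LYP-D3(BJ)/def2-SVP in the gas phase stands at 8.2 kcal/mol above the complex of the two partners; C8-C5 is 2.55 Å long (bond order 0.06), S6-C4 is 3.10 Å long (0.05).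

Where does the transition state lie? The transition state comes at 30% of the stretch of the path in which the bonds change. Judged by how far the bond changes have come, the transition state is early. The path runs in one stage.

How high is the barrier? The calculation gives a barrier in electronic energy above the complex of the two partners at B3LYP-D3(BJ)/def2-SVP in the gas phase that comes to 13.5 kcal/mol. Beside it stands a barrier in electronic energy above the complex of the two partners at ωB97M-V/def2-TZVP//B3LYP-D3(BJ)/def2-SVP in the gas phase that comes to 16.0 kcal/mol.

I go back to the same atoms. How long are C8-C5 and S6-C4 on the product side of the transition state? 48% into the stretch of the path in which the bonds change, the electronic energy at B3LYP-D3(BJ)/def2-SVP in the gas phase stands at 7.5 kcal/mol above the complex of the two partners; C8-C5 is 1.89 Å long (bond order 0.65), S6-C4 is 2.74 Å long (0.45).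

The point at 48% of that stretch is not the path's end: its energy stands 43.2 kcal/mol above the minimum at the product end of the path. For the step as a whole I write down a -35.7 kcal/mol reaction energy in electronic energy between the minima at the two ends of the path at B3LYP-D3(BJ)/def2-SVP in the gas phase. B3LYP-D3(BJ)/def2-SVP puts this step's reaction energy too high: on the same geometries ωB97M-V/def2-TZVP gives -46.9 kcal/mol.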